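`C[B:7](C)[CH2:1]/[CH:3]=[CH:2]/F`

Two methyl groups and the methylene carbon C1 sit on the boron atom B7, while one fluorine and one hydrogen sit on the alkene carbon C2. The step is drawn as `C[B:7](C)[CH2:1]/[CH:3]=[CH:2]/F>>C[B:7](C)[C@H:2](F)[CH:3]=[CH2:1]`. The step drawn here, read from left to right, is a 1,3-borotropic shift of an allylboron compound. The reactant is `C[B:7](C)[CH2:1]/[CH:3]=[CH:2]/F`, in which B7 is three-coordinate and neutral, with three carbon substituents. Its three-carbon chain runs C1, C3, C2. C1 carries two hydrogens besides its bond to boron, and C3 carries one hydrogen. C3 and C2 are joined by a double bond, across which C1 and the fluorine stand trans as drawn. The reactant holds no stereocentre. One molecule enters the step and one leaves it, and the two are isomers with the same count of every atom. All the bond changes lie among B7, C1, C3 and C2. B7-C1 breaks and B7-C2 forms, which hands the boron from one end of the three-carbon chain to the other. C1-C3 rises to a double bond, and C3-C2 drops to a single bond. The two methyl groups remain on B7, and the fluorine remains on C2. The product is `[CH2:1]=[CH:3][C@@H:2](F)[B:7](C)C`, whose new double bond ends in the methylene carbon C1. C2 now bears boron, fluorine, hydrogen and C3, which makes it a stereocentre, drawn in one configuration. The geometries come from B3LYP-D3(BJ)/def2-SVP; the barriers, electronic energies in the gas phase, count from the reactant at its lowest located minimum. From B3LYP-D3(BJ)/def2-SVP to B3LYP-D3(BJ)/def2-TZVP this step's barrier goes from 17.7 kcal/mol to 19.9 kcal/mol: by +2.2 kcal/mol. The class's own record, 131 steps computed alike: a median move of +2.1 kcal/mol, eight of ten from +1.6 kcal/mol to +3.0 kcal/mol: this step lies inside that span. What to allow for on a next step of this class computed alike: 0.9 kcal/mol around the barrier at B3LYP-D3(BJ)/def2-SVP with the class's median added, as in eight of ten or more of these steps. For this step the sum is 19.8 kcal/mol and the barrier at B3LYP-D3(BJ)/def2-TZVP 19.9 kcal/mol: 0.1 kcal/mol apart, within the allowance; with nothing added the two barriers lie 2.2 kcal/mol apart; this step is itself among the 131 steps counted.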